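In `c1ccc(C[C:4](=[CH2:6])[CH2:2][N:7]=[N+:8]=[N-:5])cc1>>c1ccc(C[C:4]([CH2:6][N:5]=[N+:8]=[N-:7])=[CH2:2])cc1`, the bond to make is N5-C6 and the bond to break is N7-C2. As drawn, from left to right, this step is a [3,3]-sigmatropic shift of an allylic azide (Winstein rearrangement). The molecules on the two sides of this step are the same, though atoms have changed places: the step is degenerate. Now the reactant, atom by atom. C2 is a methylene carbon, and it holds the azide through N7. The azide is a chain of three nitrogens, N7, N8 and N5, joined by two drawn double bonds; N8 carries the formal positive charge and the terminal N5 the formal negative charge. C2 is also bonded to C4, the middle carbon of the allyl unit. C4 bears the one substituent on that unit, a benzyl group, whose methylene links it to an unsubstituted phenyl ring. C4 is double-bonded to C6, a terminal methylene carbon with two hydrogens and no other group. In the product C6 bears the azide through N5, and N7 is now the terminal nitrogen with the formal negative charge. C2-C4 rises to a double bond, C4-C6 drops to a single bond, and C2 is the new methylene end of the alkene. Barriers from the reactant at its lowest located minimum, in electronic energy, in the gas phase, on geometries optimised at B3LYP-D3(BJ)/def2-SVP. From B3LYP-D3(BJ)/def2-SVP to B3LYP-D3(BJ)/def2-TZVP this step's barrier goes from 26.2 kcal/mol to 24.4 kcal/mol: by -1.8 kcal/mol. In its class the 141 steps computed alike have a median move of -2.2 kcal/mol; the middle eight tenths reach from -2.7 kcal/mol to -1.6 kcal/mol: this step lies inside that span. Take the barrier at B3LYP-D3(BJ)/def2-SVP of a next step computed alike and add the median of its class; the barrier at B3LYP-D3(BJ)/def2-TZVP should lie within 0.6 kcal/mol of that: the sum lay that near in eight of ten or more of the steps counted. The bare distance between this step's two barriers is 1.8 kcal/mol; adding the median gives 24.0 kcal/mol and leaves 0.4 kcal/mol: within the allowance. The 141 steps counted include this step.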